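Start with what sits on the reacting atoms. In the diazo compound `C[CH:9]=[N+:5]=[N-:3]`, C9 carries a methyl group and a hydrogen, N5 is the middle nitrogen and N3 the end one. In the enol acetate `CC(=O)O[CH:1]=[C:2](C)C`, C1 bears the acetoxy oxygen and a hydrogen, while C2 bears two methyl groups. The new bonds are C9-C2 and N3-C1, and C2-C1 and C9-N5 each drop to a single bond. The product `CC(=O)O[C@@H]1N=N[C@@H](C)C1(C)C` is a five-membered ring in which the two nitrogens remain doubly bonded to each other.

From these structures the forecaster reasoned that C9 is the nucleophilic end of the diazo compound and C2 the nucleophilic end of the alkene. It reasoned that joining these two ends pairs like with like, so the approach would get little help from polarization. The forecaster also thought that the methyl groups on C2 and C9 would get in each other's way at the forming carbon-carbon bond. The acetoxy group was thought to give some help at C1, but the forecaster judged that this would fall short of making up for the mismatch. A raised barrier was therefore expected. For the reaction energy, the forecaster argued that two new sigma bonds should pay well for two lost pi bonds. It expected the quaternary carbon in the ring and the lost conjugation of the oxygen with the alkene to take some of that back.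

A word on bookkeeping: unless something else is named, an energy here is an electronic energy at ωB97M-V/def2-TZVP on geometries from B3LYP-D3(BJ)/def2-SVP in the gas phase, and a barrier is counted from the separated molecules. For this saddle point, a ring of five reacting atoms, the calculation gives a barrier of 19.8 kcal/mol in electronic energy above the separated molecules at ωB97M-V/def2-TZVP//B3LYP-D3(BJ)/def2-SVP in the gas phase. On the height of the climb, the blind forecast of 24.0 kcal/mol for the barrier in electronic energy above the separated molecules at ωB97M-V/def2-TZVP//B3LYP-D3(BJ)/def2-SVP in the gas phase was 4.2 kcal/mol too high. The ring closure comes with a reaction energy of -39.2 kcal/mol in electronic energy between the separate, relaxed molecules of the two sides at ωB97M-V/def2-TZVP//B3LYP-D3(BJ)/def2-SVP in the gas phase. The blind forecast of -32.0 kcal/mol for the reaction energy in electronic energy between the separate, relaxed molecules of the two sides at ωB97M-V/def2-TZVP//B3LYP-D3(BJ)/def2-SVP in the gas phase was 7.2 kcal/mol too high.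

The same saddle point can be quoted with other figures: on the geometries optimised at B3LYP-D3(BJ)/def2-SVP, the saddle point's and those of the minima on both sides, the barrier in electronic energy above the separated molecules in the gas phase comes to 16.0 kcal/mol at B3LYP-D3(BJ)/def2-SVP, 16.8 kcal/mol at M06-2X/6-31G(d), 19.2 kcal/mol at ωB97X-D/def2-SVP and 19.8 kcal/mol at ωB97M-V/def2-TZVP. Taking the geometry's own level as reference, set against B3LYP-D3(BJ)/def2-SVP, M06-2X/6-31G(d)//B3LYP-D3(BJ)/def2-SVP moves the barrier, counted from the separated molecules, by 0.8 kcal/mol, which counts as about the same, both in electronic energy in the gas phase. For the next functional, set against B3LYP-D3(BJ)/def2-SVP, ωB97X-D/def2-SVP//B3LYP-D3(BJ)/def2-SVP raises the barrier, counted from the separated molecules, by 3.2 kcal/mol, both in electronic energy in the gas phase.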